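`NC(N)=C(N)[C:9](N)=[O:7].[H][H]`

Notes to self on adding dihydrogen across the amide carbonyl. Bonds that have to be made and broken: C9-Ha forms, O7-Hb forms, Hb-Ha breaks. C9-O7 is drawn double in the reactant and single in the product, so C9-O7 drops to a single bond.

Structures. The amide is `NC(N)=C(N)[C:9](N)=[O:7]`: C9 carries O7, an amino group, and the alkene carbon that itself bears an amino group; the other alkene carbon holds two amino groups. The partner is `[H][H]`. The product is `NC(N)=C(N)[CH:9](N)[OH:7]`, where C9 has become a carbon with four single bonds, holding Ha, the hydroxyl group made of O7 and Hb, the amino group and the untouched alkene. The alkene and all four amino groups are drawn the same on both sides, so everything that happens sits on C9, O7, Hb and Ha. At the transition state these reacting atoms form a ring of four atoms.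

Questions I want answered while walking along the path. Do the two new bonds to hydrogen change together, or one after the other? Where along the bond-changing stretch does the transition state lie? How high is the barrier? Does the path have one stage or several?

Conventions, said once: bond orders are Wiberg bond orders in the IAO basis. For the energies, what follows is electronic energy at B3LYP-D3(BJ)/def2-SVP in the gas phase wherever nothing else is named, with each barrier counted from the complex of the two partners.

Starting on the reactant side, the thing to look at is how each hydrogen stands relative to its future partner, Hb to O7 and Ha to C9, and what is left between the two hydrogens. In the calculation, 22% into the stretch of the path in which the bonds change, the electronic energy at B3LYP-D3(BJ)/def2-SVP in the gas phase stands at 39.6 kcal/mol above the complex of the two partners; C9-Ha is 2.12 Å long (bond order 0.00), O7-Hb is 1.37 Å long (0.18), Hb-Ha is 0.93 Å long (0.75).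

Next question: where is the top? The computed path says that the transition state lies at 50% of the stretch of the path in which the bonds change. As for its character, judged by how far the bond changes have come, the transition state is central.

How high is it? The top of this path corresponds to a barrier in electronic energy above the complex of the two partners at B3LYP-D3(BJ)/def2-SVP in the gas phase that comes to 64.6 kcal/mol. A single-point check on the same geometries yields a barrier in electronic energy above the complex of the two partners at ωB97M-V/def2-TZVP//B3LYP-D3(BJ)/def2-SVP in the gas phase that comes to 66.5 kcal/mol.

What do the two new bonds look like at the top, compared with each other? There, O7-Hb is further along than C9-Ha at the transition state.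

Now the product side. Here the bond to watch is C9-Ha, alongside the hydroxyl bond and the distance between the two hydrogens that started out joined. Close to the end of the stretch, 97% into the stretch of the path in which the bonds change, the electronic energy at B3LYP-D3(BJ)/def2-SVP in the gas phase stands at 38.6 kcal/mol above the complex of the two partners; C9-Ha is 1.37 Å long (bond order 0.79), O7-Hb is 0.96 Å long (0.83), Hb-Ha is 1.73 Å long (0.01).

On the number of stages, the path runs in one stage.

That leaves the question of sequence for the two new bonds, and the calculation settles it: along the path O7-Hb changes before C9-Ha.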